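How far does the barrier of this step differ from one level of theory to another?

Let us start with the step as drawn: `C[C:8](=[O:10])[C:7](C1CCCC1)=[C:6]=[O:9].C[CH:2]=[O:5]>>C[C:8]1=[C:7](C2CCCC2)[C:6](=[O:9])[O:5][C@@H:2](C)[O:10]1`. On the left, C8 carries a methyl group and a double bond to O10. Its neighbour C7 carries a cyclopentyl ring and a double bond to C6, and C6 in turn has a double bond to O9. In the partner, C2 carries a methyl group and a hydrogen and has a double bond to O5. Two bonds form, O10-C2 and C6-O5, and they close a ring of six atoms in the product: C8, C7, C6, O5, C2 and O10. Reading both sides of the drawing, C8-C7 rises to a double bond. O10-C8 drops to a single bond, C7-C6 drops to a single bond, and C2-O5 drops to a single bond.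

As drawn, from left to right, this step is a [4+2] cycloaddition of an alpha-oxoketene with a carbonyl compound to a 1,3-dioxin-4-one.

The saddle point and the minima on both sides were optimised at B3LYP-D3(BJ)/def2-SVP. Every other level is a single-point energy on those same structures. What does going to each of those levels do to the barrier? And what are the barriers themselves?

Before any energy, one convention: the level is B3LYP-D3(BJ)/def2-SVP in the gas phase and the energies are given in electronic energy, unless something else is named; a barrier is counted from the separated molecules.

I will take the levels by name: the two whose names open like the geometry's own level, then the pair that shares one name and differs in basis set, then the remaining one. For the first of these, in electronic energy in the gas phase, the change from B3LYP-D3(BJ)/def2-SVP to B3LYP/6-31G(d)//B3LYP-D3(BJ)/def2-SVP raises the barrier, counted from the separated molecules, by 5.1 kcal/mol (this shift includes the effect of dropping the dispersion correction). For the second, in electronic energy in the gas phase, the change from B3LYP-D3(BJ)/def2-SVP to B3LYP-D3(BJ)/def2-TZVP//B3LYP-D3(BJ)/def2-SVP raises the barrier, counted from the separated molecules, by 3.8 kcal/mol. Within the pair, taking its first basis set, in electronic energy in the gas phase, the change from B3LYP-D3(BJ)/def2-SVP to M06-2X/6-311+G(d,p)//B3LYP-D3(BJ)/def2-SVP raises the barrier, counted from the separated molecules, by 5.7 kcal/mol. With the second basis set of the pair, in electronic energy in the gas phase, the change from B3LYP-D3(BJ)/def2-SVP to M06-2X/def2-TZVP//B3LYP-D3(BJ)/def2-SVP raises the barrier, counted from the separated molecules, by 6.3 kcal/mol. For the remaining level, in electronic energy in the gas phase, the change from B3LYP-D3(BJ)/def2-SVP to PBE0-D3(BJ)/def2-TZVP//B3LYP-D3(BJ)/def2-SVP raises the barrier, counted from the separated molecules, by 3.1 kcal/mol.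

Now the barriers themselves, in that same order, with the geometry's own level at the head: keeping the structures of the saddle point and of the minima on both sides as B3LYP-D3(BJ)/def2-SVP gave them, the barrier in electronic energy above the separated molecules in the gas phase is 2.9 kcal/mol at B3LYP-D3(BJ)/def2-SVP, 8.0 kcal/mol at B3LYP/6-31G(d), 6.7 kcal/mol at B3LYP-D3(BJ)/def2-TZVP, 8.5 kcal/mol at M06-2X/6-311+G(d,p), 9.1 kcal/mol at M06-2X/def2-TZVP and 6.0 kcal/mol at PBE0-D3(BJ)/def2-TZVP.

The minima on both sides also carry a reaction energy, and the levels keep their order. The calculation starts from a -34.4 kcal/mol reaction energy in electronic energy between the separate, relaxed molecules of the two sides at B3LYP-D3(BJ)/def2-SVP in the gas phase. Next comes a -28.5 kcal/mol reaction energy in electronic energy between the separate, relaxed molecules of the two sides at B3LYP/6-31G(d)//B3LYP-D3(BJ)/def2-SVP in the gas phase. The second name in the sequence brings a -26.4 kcal/mol reaction energy in electronic energy between the separate, relaxed molecules of the two sides at B3LYP-D3(BJ)/def2-TZVP//B3LYP-D3(BJ)/def2-SVP in the gas phase. The pair then opens with a -34.1 kcal/mol reaction energy in electronic energy between the separate, relaxed molecules of the two sides at M06-2X/6-311+G(d,p)//B3LYP-D3(BJ)/def2-SVP in the gas phase. Its other member brings a -34.9 kcal/mol reaction energy in electronic energy between the separate, relaxed molecules of the two sides at M06-2X/def2-TZVP//B3LYP-D3(BJ)/def2-SVP in the gas phase. The remaining level closes the sequence with a -35.8 kcal/mol reaction energy in electronic energy between the separate, relaxed molecules of the two sides at PBE0-D3(BJ)/def2-TZVP//B3LYP-D3(BJ)/def2-SVP in the gas phase.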